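Read as drawn, `C/[CH:2]=[CH:1]/[CH:7]=[CH2:8].O=C1OC[CH:9]=[CH:4]1>>C[C@@H:2]1[CH:1]=[CH:7][CH2:8][C@H:4]2C(=O)OC[C@@H:9]12` has a methyl group on C2 and a bare methylene end at C8 in the open-chain partner, while in the ring partner C4 carries the carbonyl carbon of the ester group and C9 carries the methylene group bound to the ring oxygen. The step drawn here, read from left to right, is a Diels-Alder reaction. The left side holds two molecules. The diene `[CH2:8]=[CH:7]/[CH:1]=[CH:2]/C` is an open chain of five carbons with two conjugated double bonds, C1-C2 and C8-C7. The dienophile `O=C1[CH:4]=[CH:9]CO1` is a cyclic ester with a five-membered ring, and its one carbon-carbon double bond is C4-C9. The right side holds one molecule, `C[C@@H:2]1[CH:1]=[CH:7][CH2:8][C@H:4]2C(=O)OC[C@@H:9]12`, with two fused rings. Two bonds are new on this side: C8-C4 forms and C2-C9 forms. None of the drawn bonds is lost outright; C1-C2, C8-C7 and C4-C9 each drop to a single bond, and C7-C1 rises to a double bond. The new ring consists of the six carbons C2, C1, C7, C8, C4 and C9, and it shares C4-C9 with the ester ring. The transition state is exo: the rest of the dienophile's ring, the ring that holds C4 and C9, points away from the diene's two inner carbons, C7 and C1. The product as drawn has stereocentres at C2, C4 and C9. The two reaction energies told here are taken between the separate, relaxed molecules of the two sides, as the product side's energy less the reactant side's; geometries, harmonic frequencies and energies are all computed at B3LYP-D3(BJ)/def2-SVP in the gas phase; the class is one in which two molecules become one. A correction of +5.6 kcal/mol leads from this step's reaction energy of -41.6 kcal/mol in electronic energy to -36.0 kcal/mol with zero-point energy. Joining two molecules into one turns part of their free motion into vibrations; each vibration holds zero-point energy even at absolute zero, and the product side carries more of that energy. For the 22,029 computed steps of whatever class in which two molecules become one, the largest with 28 non-hydrogen atoms, the median correction is +4.5 kcal/mol, four in five from +3.4 kcal/mol to +5.6 kcal/mol; where no class is known, add 4.5 kcal/mol to the electronic reaction energy and keep a margin of 1.1 kcal/mol. That count is mostly of cycloadditions, though, and a whole class of any kind can lie outside its margin. Narrowed to this class (4,083 counted steps) the median correction is +5.1 kcal/mol and four in five fall between +3.6 kcal/mol and +5.6 kcal/mol; this step lies at the upper end of that range. On a further step of the class the estimate of the reaction energy with zero-point energy is its electronic reaction energy plus 5.1 kcal/mol, give or take 1.5 kcal/mol, as far as that range reaches from the median; the margins told here describe the correction's spread, not the reaction energy's accuracy. Worked on this step, the rule by the count of molecules gives -37.1 kcal/mol; computed: -36.0 kcal/mol; 1.1 kcal/mol apart, inside the count's margin of 1.1 kcal/mol. The class's rule yields -41.6 kcal/mol plus 5.1 kcal/mol, that is -36.5 kcal/mol, and leaves 0.5 kcal/mol to the computed -36.0 kcal/mol: inside the class's margin of 1.5 kcal/mol; the nearer estimate is the class's.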